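The bonds to be made and broken can be read from the labelled reaction `CC(N)(N)[CH3:2].N[CH:3]=[O:8]>>CC(N)(N)[CH2:2][CH:3](N)[OH:8]`. C3-C2 forms and O8-H2 forms, while C2-H2 breaks, and C3-O8 drops to a single bond. Two molecules enter. One has a central carbon bearing two amino groups and two methyl groups; C2 is the carbon of one of those methyl groups, and H2 is one of its hydrogens. In the other, C3 bears an amino group and a hydrogen and is doubly bonded to O8. In the product, C2 is a methylene carbon joined to C3, and C3 carries an amino group and a hydroxyl group whose hydrogen is H2. H2 thus passes from C2 to O8 in the same step in which C2 attaches to C3. At the saddle point the reacting atoms C2, H2, O8 and C3 form a ring of four atoms.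

The saddle point and the minima on both sides were optimised at B3LYP-D3(BJ)/def2-SVP in the gas phase; every other level is a single point on those geometries. How high does the saddle point lie at each level, and by how much does each number differ from the value at the level of the optimisation? Barriers are counted from the separated molecules; unless something else is named they are given in electronic energy, in the gas phase, at B3LYP-D3(BJ)/def2-SVP. The optimisation level itself gives a 70.1 kcal/mol barrier in electronic energy above the separated molecules at B3LYP-D3(BJ)/def2-SVP in the gas phase. The first single point yields a 75.6 kcal/mol barrier in electronic energy above the separated molecules at B3LYP/def2-SVP//B3LYP-D3(BJ)/def2-SVP in the gas phase. The second gives a 74.4 kcal/mol barrier in electronic energy above the separated molecules at M06-2X/def2-TZVP//B3LYP-D3(BJ)/def2-SVP in the gas phase. The third yields a 73.8 kcal/mol barrier in electronic energy above the separated molecules at ωB97M-V/def2-TZVP//B3LYP-D3(BJ)/def2-SVP in the gas phase.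

Now the differences, in the same sequence of levels. For the first single point, going from B3LYP-D3(BJ)/def2-SVP to B3LYP/def2-SVP//B3LYP-D3(BJ)/def2-SVP, in electronic energy in the gas phase, raises the barrier, counted from the separated molecules, by 5.5 kcal/mol. For the second, going from B3LYP-D3(BJ)/def2-SVP to M06-2X/def2-TZVP//B3LYP-D3(BJ)/def2-SVP, in electronic energy in the gas phase, raises the barrier, counted from the separated molecules, by 4.3 kcal/mol. For the third, going from B3LYP-D3(BJ)/def2-SVP to ωB97M-V/def2-TZVP//B3LYP-D3(BJ)/def2-SVP, in electronic energy in the gas phase, raises the barrier, counted from the separated molecules, by 3.8 kcal/mol.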